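We write the methyl member on the board: `C[C:3]([CH:4]=[CH2:8])=[CH2:5].O=C[C:9](F)=[CH2:7]>>C[C:3]1=[CH:4][CH2:8][C@:9](F)(C=O)[CH2:7][CH2:5]1`. Two bonds must form, C8-C9 and C5-C7, and a ring of six closes. C4-C3 rises to a double bond, while C8-C4, C3-C5 and C9-C7 each drop to a single bond. On the dienophile `[CH2:7]=[C:9](F)C=O`, C9 carries fluorine and a formyl group, and C7 is a bare methylene end. On the diene `[CH2:8]=[CH:4][C:3](=[CH2:5])C`, the methyl group sits on C3. That carbon forms no new bond to the other molecule, and it stands next to C5, a reacting terminus. The second member keeps all of this and puts fluorine on C3: `C=CC(=C)F`, the fluoro member.

What would we say from the structures alone? One would expect the formyl group to pull electron density out of the dienophile. The forecaster reasoned that the diene richer in electrons at C5 and C8 should reach the transition state more easily. It reasoned that methyl would donate mildly and enlarge the diene's coefficient at C5. The forecaster thought fluorine would pull inductively and also donate through its lone pairs. The forecaster concluded that the inductive loss should outweigh the donation. It expected the methyl member to have the lower barrier by a definite margin.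

We fix one convention for the energies: unless the sentence names something else, read every energy as electronic energy at ωB97M-V/def2-TZVP on geometries from B3LYP-D3(BJ)/def2-SVP in the gas phase and every barrier as measured from the separated molecules. As to the direction of the effect, the blind forecast that the methyl member would have the lower barrier holds: the barrier in electronic energy above the separated molecules at ωB97M-V/def2-TZVP//B3LYP-D3(BJ)/def2-SVP in the gas phase for the fluoro member, 18.4 kcal/mol, is higher than that for the methyl member, 17.0 kcal/mol. The blind forecast of 1.8 kcal/mol for the gap by which the methyl member would lie below the other, both barriers taken in electronic energy above the separated molecules at ωB97M-V/def2-TZVP//B3LYP-D3(BJ)/def2-SVP in the gas phase, came out 0.4 kcal/mol too large, which counts as a hit. With fluorine in place of methyl at C3, the barrier in electronic energy above the separated molecules at ωB97M-V/def2-TZVP//B3LYP-D3(BJ)/def2-SVP in the gas phase of the fluoro member lies 1.4 kcal/mol above that of the methyl member. A second pair of barriers comes from the same structures: the barrier in electronic energy above the separated molecules at B3LYP-D3(BJ)/def2-SVP in the gas phase for the fluoro member, 10.3 kcal/mol, is higher than that for the methyl member, 8.7 kcal/mol.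

Now we look at each transition state. The methyl member's is endo with respect to the formyl group and s-cis at the carbonyl on C9, and its reacting atoms form a ring of six. The fluoro member's is endo and s-cis, with a ring of six reacting atoms. We need two terms from here on: by bond order is meant the Wiberg bond order in the IAO basis, by charge the IAO charge, at B3LYP-D3(BJ)/def2-SVP. Along the path, the transition state is early in both members.

The group on C3 stands next to C5. The bond to ask about next is C5-C7. C5-C7 is further along than C8-C9 at the transition state of the methyl member, and at the transition state of the fluoro member, C5-C7 is further along than C8-C9. For the two new bonds and for C8, C9 and C7, the two members are about the same in the share of its change in bond order that C8-C9 has made, the share of its change in bond order that C5-C7 has made, the charge on C8, the charge on C9 and the charge on C7, all at the transition state. The step ends at `CC1=CC[C@](F)(C=O)CC1` and at `O=C[C@@]1(F)CC=C(F)CC1`, and the reaction energy in electronic energy between the separate, relaxed molecules of the two sides at ωB97M-V/def2-TZVP//B3LYP-D3(BJ)/def2-SVP in the gas phase for the methyl member, -50.0 kcal/mol, and that for the fluoro member, -49.5 kcal/mol, are about the same.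

That leaves C5, the terminus next to the varied group. In the calculation, the charge on C5 at the transition state of the fluoro member, -0.29 e, is more negative than that at the transition state of the methyl member, -0.25 e.

Does the charge on C5 at the transition state go along with the barrier here?

In this pair the lower barrier in electronic energy above the separated molecules at ωB97M-V/def2-TZVP//B3LYP-D3(BJ)/def2-SVP in the gas phase goes with the less negative charge on C5 at the transition state.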